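Let us start with what is drawn on the board. The methyl member is `C/[N+:2]([CH2-:8])=[CH:7]\C.COC[CH:9]=[CH2:6]>>COC[C@H:9]1[CH2:8][N:2](C)[C@@H:7](C)[CH2:6]1`, and the hydrogen member is `C[N+:2](=[CH2:7])[CH2-:8].COC[CH:9]=[CH2:6]>>COC[C@H:9]1[CH2:8][N:2](C)[CH2:7][CH2:6]1`. In both, N2 carries a methyl group and sits between C7 and C8, and C9 of the alkene `[CH2:6]=[CH:9]COC` carries the methoxymethyl group. C6 and C8 are methylene ends. Two bonds form, C7-C6 and C8-C9, and a ring of five atoms closes. The one thing we change is the group on C7: a methyl in one member, a hydrogen in the other. That group sits directly on an atom that gains a bond.

What should such a change do? The forecaster reasoned that a methyl on C7 would push a little density into the dipole. It judged that gain to be small. The forecaster argued that C7 must pyramidalize toward C6 and that a methyl there would cost distortion energy. It expected contact between that methyl and the hydrogens on C6. The forecaster thought the methyl would stabilize the separated dipole, and that this gain would be lost on the way to the transition state. The forecaster concluded that the methyl member would have the higher barrier and that the hydrogen member would lie below it by a gap it could name.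

Energies are given in electronic energy at ωB97M-V/def2-TZVP//B3LYP-D3(BJ)/def2-SVP in the gas phase and a barrier is counted from the separated molecules, unless something else is named. The blind forecast that the hydrogen member would have the lower barrier does not hold: the barrier in electronic energy above the separated molecules at ωB97M-V/def2-TZVP//B3LYP-D3(BJ)/def2-SVP in the gas phase for the methyl member, -3.9 kcal/mol, is lower than that for the hydrogen member, -1.5 kcal/mol. On the size of the separation, the blind forecast of 1.5 kcal/mol for the gap by which the hydrogen member would lie below the other, both barriers taken in electronic energy above the separated molecules at ωB97M-V/def2-TZVP//B3LYP-D3(BJ)/def2-SVP in the gas phase, came out 3.9 kcal/mol too large. Put directly in terms of the two members, the barrier in electronic energy above the separated molecules at ωB97M-V/def2-TZVP//B3LYP-D3(BJ)/def2-SVP in the gas phase of the methyl member lies 2.4 kcal/mol below that of the hydrogen member.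

Now we look at the two transition states and take the bonds one at a time. The change sits on C7, and the bond to ask about now is C7-C6. C7-C6 at the transition state of the hydrogen member, 2.49 Å, is shorter than that bond at the transition state of the methyl member, 2.53 Å. At the other end of the dipole the bond is C8-C9. C8-C9 at the transition state of the hydrogen member, 2.51 Å, is shorter than that bond at the transition state of the methyl member, 2.57 Å. Next we set the two forming bonds beside each other within each member. C7-C6 at the transition state of the hydrogen member, 2.49 Å, and C8-C9, 2.51 Å, are about the same, and C7-C6 at the transition state of the methyl member, 2.53 Å, is shorter than C8-C9, 2.57 Å.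

Lengths are one measure, and bond orders are another. By bond order is meant the Wiberg bond order in the IAO basis, at B3LYP-D3(BJ)/def2-SVP. Bond by bond, at the transition state of the hydrogen member, C7-C6 and C8-C9 are about equally far along, and at the transition state of the methyl member, C8-C9 and C7-C6 are about equally far along. Across the pair, the two members are about the same in the share of its change in bond order that C7-C6 has made and the share of its change in bond order that C8-C9 has made, all at the transition state. Placed along the path, the transition state is early in both members.

Where the step ends, the reaction energy in electronic energy between the separate, relaxed molecules of the two sides at ωB97M-V/def2-TZVP//B3LYP-D3(BJ)/def2-SVP in the gas phase for the hydrogen member, -75.9 kcal/mol, is higher than that for the methyl member, -79.8 kcal/mol. A second pair of barriers goes on the board: the barrier in electronic energy above the separated molecules at B3LYP-D3(BJ)/def2-SVP in the gas phase for the methyl member, -7.6 kcal/mol, is lower than that for the hydrogen member, -6.0 kcal/mol.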